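Bonds to make in `F/[CH:7]=[CH:3]/[CH:1]=[CH2:6].C[C:8](C)=[CH:9]C(=O)C(F)(F)F>>C[C:8]1(C)[CH2:6][CH:1]=[CH:3][C@@H:7](F)[C@@H:9]1C(=O)C(F)(F)F`: C6-C8 and C7-C9, one at each end of the four-carbon chain C6-C1-C3-C7. Reading the drawing further, C6-C1 drops to a single bond, C3-C7 drops to a single bond, C8-C9 drops to a single bond, and C1-C3 rises to a double bond. Walking round the product, C6, C1, C3, C7, C9 and C8 make up a ring of six atoms. C7 keeps its fluorine, C8 its two methyl groups and C9 its trifluoroacetyl group. The step drawn here, read from left to right, is a Diels-Alder reaction.

The saddle point in these notes is the exo one, with the carbonyl group on C9 s-cis. Note to self: one saddle point can go by several barrier numbers, all correct. So what has to be pinned down each time? From where is the count made? What happens to the number when the method changes on the same geometries? How far does the medium move it?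

Start with the default convention. For these notes, the setting, unless another is named: electronic energy, ωB97M-V/def2-TZVP//B3LYP-D3(BJ)/def2-SVP, the gas phase, with a barrier measured from the separated molecules. This transition state then carries a barrier of 19.9 kcal/mol above the separated molecules, in electronic energy at ωB97M-V/def2-TZVP//B3LYP-D3(BJ)/def2-SVP in the gas phase.

Now the first question. The two partners also form a complex, and that minimum is a starting point of its own. Using that zero, the same transition state carries a barrier of 22.5 kcal/mol above the complex of the two partners, in electronic energy at ωB97M-V/def2-TZVP//B3LYP-D3(BJ)/def2-SVP in the gas phase. The gap between the two zeros also has a value on the optimisation method: counted from the complex of the two partners the barrier in electronic energy at B3LYP-D3(BJ)/def2-SVP in the gas phase is 4.4 kcal/mol higher than counted from the separated molecules. Keep basis-set superposition in mind: with a double-zeta basis, partners that sit close use each other's basis functions, so the complex and the saddle point both come out a few kcal/mol too low relative to the separated molecules.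

On to the second question, with the geometries held fixed. Side by side, on the geometries optimised at B3LYP-D3(BJ)/def2-SVP, the saddle point's and those of the minima on both sides, the barrier in electronic energy above the separated molecules in the gas phase comes to 12.7 kcal/mol at B3LYP-D3(BJ)/def2-SVP, 11.9 kcal/mol at B3LYP-D3(BJ)/6-31G(d), 17.8 kcal/mol at B3LYP-D3(BJ)/def2-TZVP, 21.0 kcal/mol at ωB97X-D/def2-TZVP and 19.9 kcal/mol at ωB97M-V/def2-TZVP. Each of these can be set against the method that produced the geometries. The first comparison: from B3LYP-D3(BJ)/def2-SVP to B3LYP-D3(BJ)/6-31G(d)//B3LYP-D3(BJ)/def2-SVP the barrier, counted from the separated molecules, moves by 0.8 kcal/mol: the two values count as about the same; both barriers are in electronic energy in the gas phase. The second: from B3LYP-D3(BJ)/def2-SVP to B3LYP-D3(BJ)/def2-TZVP//B3LYP-D3(BJ)/def2-SVP the barrier, counted from the separated molecules, rises by 5.1 kcal/mol; both barriers are in electronic energy in the gas phase. The third: from B3LYP-D3(BJ)/def2-SVP to ωB97X-D/def2-TZVP//B3LYP-D3(BJ)/def2-SVP the barrier, counted from the separated molecules, rises by 8.3 kcal/mol; both barriers are in electronic energy in the gas phase.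

Last question, the medium, with four continuum treatments to go through. One by one, the barrier, counted from the separated molecules, moves by 0.3 kcal/mol on the way from the gas phase into a conductor-like polarizable continuum model of acetonitrile, at B3LYP-D3(BJ)/def2-SVP, in electronic energy: the two values count as about the same. Next, the barrier, counted from the separated molecules, moves by 0.3 kcal/mol on the way from the gas phase into the SMD (solvation model based on density) continuum model of acetonitrile, at B3LYP-D3(BJ)/def2-SVP, in electronic energy: the two values count as about the same. Then, the barrier, counted from the separated molecules, moves by 0.3 kcal/mol on the way from the gas phase into a conductor-like polarizable continuum model of toluene, at B3LYP-D3(BJ)/def2-SVP, in electronic energy: the two values count as about the same. And finally, the barrier, counted from the separated molecules, moves by 0.6 kcal/mol on the way from the gas phase into the SMD (solvation model based on density) continuum model of toluene, at B3LYP-D3(BJ)/def2-SVP, in electronic energy: the two values count as about the same.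

That leaves where the step leads, the ring with C1-C3 as its double bond. The path has a reaction energy that comes to -33.9 kcal/mol between the minima at the two ends of the path, in electronic energy at B3LYP-D3(BJ)/def2-SVP in the gas phase. The step has a reaction energy that comes to -38.7 kcal/mol between the minima at the two ends of the path, in electronic energy at ωB97M-V/def2-TZVP//B3LYP-D3(BJ)/def2-SVP in the gas phase.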